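Begin at the reactant end of the path, before any bond has started to change. Two molecules lie in front of you, and the labels on their reacting atoms run through the whole step: `C[CH:5]=[C:8]=O.CC(C)(C)OC[CH:4]=[O:7]>>CC(C)(C)OC[C@@H:4]1[C@@H:5](C)[C:8](=O)[O:7]1`. The step drawn here, read from left to right, is a [2+2] cycloaddition of a ketene with a carbonyl compound to a beta-lactone.

Take the molecule on the left. What is it? It is a ketene with a methyl group on it. C5 is joined by a double bond to C8, and C8 is joined by a second double bond to an oxygen atom that carries no label. So C8 bears neither hydrogen nor carbon group of its own: its neighbours are C5 and that oxygen. C5 carries the methyl group and one hydrogen.

And the other molecule? It is an aldehyde. C4 is its carbonyl carbon, double-bonded to O7, and C4 carries one hydrogen and a methylene group. That methylene group is joined to an ether oxygen, and the ether oxygen to a tert-butyl group. The ether oxygen is thus attached to the carbon next to C4. O7 has C4 as its one neighbour.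

Now look at the right-hand side. What do you find there? The product holds a four-membered ring. Walk round it and you meet C4, C5, C8 and O7. Two bonds form, and you can name them: C5-C4 joins the methyl-bearing ketene carbon to the aldehyde carbon, and C8-O7 joins the central ketene carbon to the aldehyde oxygen. Does either old double bond go entirely? No. C5-C8 drops to a single bond, and C4-O7 drops to a single bond.

What has become of the groups? The unlabelled oxygen is still double-bonded to C8, outside the ring, so C8 is now the carbonyl carbon of the lactone. The methyl group is still on C5, and the tert-butoxymethyl group is still on C4. Each of these two neighbouring ring carbons keeps one hydrogen, and each is a stereocentre as drawn.

Energies are electronic, at B3LYP-D3(BJ)/def2-SVP in the gas phase, counted from the complex of the two partners; how far a bond has come means the share made of its change in Wiberg bond order between the path's two ends. 25.0 kcal/mol up to the saddle point, -28.9 kcal/mol from end to end of the path. The saddle point has C5-C4 at 2.44 Å (bond order 0.31) and C8-O7 at 1.64 Å (bond order 0.58). The 342 steps of its class, computed alike, have a median of 34% for how far the two forming bonds have come at the saddle point, and eight of ten lie between 29% and 41%; here it is 43% on the mean: this step lies over the upper end of that span. These steps split at their median reaction energy, -30.7 kcal/mol: the more downhill half has its saddle points at a median of 32%, the other half at 36%: 4 points apart, the more downhill half the less far along, but step by step the tie is weak (a correlation of +0.33 between reaction energy and progress; under +0.50): in this class the two halves do not part clearly; this step is of the less downhill half. Its class beside two others computed alike, in the order of their median reaction energies; each gives that median and the median of how far the bonds have come at the saddle points: a 1,3-dipolar cycloaddition of a nitrone to an alkyne, 223 steps: -43.3 kcal/mol, 31%; this step's class, 342 steps: -30.7 kcal/mol, 34%; a Chugaev elimination, 42 steps: +2.6 kcal/mol, 45%. On a next step of this step's class allow for 7 points to either side of the class's median: eight of ten or more of its steps lie within that.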